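`[H]/[N:2]=[CH:7]/CC.C=[C:3](C)[CH2:1][OH:9]`

Two bonds have to be made, C3-C7 and H9-N2, and two have to be broken, C1-C3 and O9-H9, in this step: `[H]/[N:2]=[CH:7]/CC.C=[C:3](C)[CH2:1][OH:9]>>[O:9]=[CH2:1].C=[C:3](C)[CH:7](CC)[NH2:2]`. Its class: steps of two public data sets, computed anew, in which bonds between the same elements form, break and change their order in the same pattern.

One molecule, `[H]/[N:2]=[CH:7]/CC`, is an imine whose nitrogen N2 carries a hydrogen of its own. The double bond of the imine joins N2 to C7, and C7 carries a hydrogen and an ethyl group. The other molecule, `C=[C:3](C)[CH2:1][OH:9]`, is an allylic alcohol. Its alkene carbon C3 carries a methyl group and a double bond to a methylene end, and it is joined by a single bond to C1. C1 carries two hydrogens and the hydroxyl oxygen O9, and O9 carries H9. Every species is drawn neutral.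

Two exchanges run through this step. H9 leaves O9 and goes to N2, so O9-H9 breaks and H9-N2 forms. C3 parts from C1 and takes up C7, so C1-C3 breaks and C3-C7 forms. With those changes, C1-O9 rises to a double bond and C7-N2 drops to a single bond. The double bond from C3 to its methylene end is drawn on both sides of the reaction, and the methyl and ethyl groups stay where they are. At the saddle point the reacting atoms C1, C3, C7, N2, H9 and O9 form a ring of six atoms.

New on the product side are formaldehyde, `[CH2:1]=[O:9]`, made of C1 and O9, and the primary amine `C=[C:3](C)[CH:7]([NH2:2])CC`, in which C7 now bears the alkene carbon C3, a hydrogen, the ethyl group and an amino group.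

Barriers from the separated molecules, in electronic energy, in the gas phase, on geometries optimised at B3LYP-D3(BJ)/def2-SVP. This step's barrier is 54.1 kcal/mol at M06-2X/def2-TZVP and 54.8 kcal/mol at ωB97M-V/def2-TZVP: it moves by +0.7 kcal/mol. The 130 steps of its class computed alike show +0.6 kcal/mol in the median for that change, eight of ten between -0.6 kcal/mol and +1.4 kcal/mol: this step lies inside that span. In eight of ten or more of these steps the class's median, added to the barrier at M06-2X/def2-TZVP, gave the barrier at ωB97M-V/def2-TZVP to within 1.2 kcal/mol: on a next step of the class computed alike allow for that much. This step's own sum, 54.7 kcal/mol, misses its barrier at ωB97M-V/def2-TZVP by 0.1 kcal/mol: within the allowance; without the median added the miss is 0.7 kcal/mol; this step is one of the 130 steps counted.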